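`COC(=O)[C:9](C)=[N+:6]=[N-:3].c1cc([C:8]#[CH:1])ccn1`

The question: in this series of four reactions, which quantity changes from member to member along with the barrier?

The ring in which the bonds change has five atoms, C9, N6, N3, C8 and C1, and the 4-pyridyl member draws it as `COC(=O)[C:9](C)=[N+:6]=[N-:3].c1cc([C:8]#[CH:1])ccn1>>COC(=O)[C@@:9]1(C)[N:6]=[N:3][C:8](c2ccncc2)=[CH:1]1`. The partner that carries C9, N6 and N3 is the same in all four members, `COC(=O)[C:9](C)=[N+:6]=[N-:3]`: C9 bears a methyl group and an ester group and is joined to the chain of N6 and N3. The other partner brings the triple bond C1-C8, with a hydrogen on C1 and the varied group on C8. Two bonds form, C9-C1 and N3-C8, and they close the ring. As drawn, C9-N6 drops to a single bond and C1-C8 goes from a triple bond to a double bond. The product has a double bond between N6 and N3 inside the ring, and C9 stays a ring carbon with its methyl and ester groups.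

What differs is one group, and it sits directly on a reacting atom, C8. The four partners, in the order 4-pyridyl, isobutyl, dimethoxymethyl and (methoxycarbonyl)methyl, are `[CH:1]#[C:8]c1ccncc1`, `[CH:1]#[C:8]CC(C)C`, `[CH:1]#[C:8]C(OC)OC` and `[CH:1]#[C:8]CC(=O)OC`. As drawn, the members fall into groups by the atom bonded to C8. In the 4-pyridyl member that atom is a carbon of a ring that holds one nitrogen. In the isobutyl and (methoxycarbonyl)methyl members it is a methylene carbon, bearing a branched chain in the one and an ester group in the other. In the dimethoxymethyl member it is a carbon with two methoxy groups and one hydrogen.

How high is the barrier for each of them? The setting, unless another is named: electronic energy, ωB97M-V/def2-TZVP//B3LYP-D3(BJ)/def2-SVP, the gas phase, with a barrier measured from the separated molecules. Side by side, the barrier in electronic energy above the separated molecules at ωB97M-V/def2-TZVP//B3LYP-D3(BJ)/def2-SVP in the gas phase for the isobutyl member, 17.3 kcal/mol, is higher than that for the 4-pyridyl member, 16.0 kcal/mol. The two members with oxygen in the group on C8 make the second pair: the barrier in electronic energy above the separated molecules at ωB97M-V/def2-TZVP//B3LYP-D3(BJ)/def2-SVP in the gas phase for the dimethoxymethyl member, 15.5 kcal/mol, and that for the (methoxycarbonyl)methyl member, 16.4 kcal/mol, are about the same. Across all four, the calculation finds a range of 1.8 kcal/mol between the lowest and the highest value of the barrier in electronic energy above the separated molecules at ωB97M-V/def2-TZVP//B3LYP-D3(BJ)/def2-SVP in the gas phase in the series.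

Does the reaction energy change from member to member along with the barrier? In rising order of the reaction energy in electronic energy between the separate, relaxed molecules of the two sides at ωB97M-V/def2-TZVP//B3LYP-D3(BJ)/def2-SVP in the gas phase: the (methoxycarbonyl)methyl member, -52.0 kcal/mol; the dimethoxymethyl member, -50.7 kcal/mol, and the isobutyl member, -50.2 kcal/mol, and the 4-pyridyl member, -50.0 kcal/mol, about the same.

The next quantity is how evenly the two new bonds grow on the way to the saddle point. The bond orders are of Wiberg's kind, in the IAO basis, at B3LYP-D3(BJ)/def2-SVP. In rising order of the synchronicity at the transition state: the 4-pyridyl member, 0.74; the (methoxycarbonyl)methyl member, 0.89, and the dimethoxymethyl member, 0.90, and the isobutyl member, 0.90, about the same.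

How far have C9-C1 and N3-C8 each come at the transition state? C9-C1 has covered 35% of the way to its product bond order at the transition state of the 4-pyridyl member, and N3-C8 has covered 21% of the way to its product bond order. The isobutyl partner, with its methylene carbon on C8, gives a second case: C9-C1 has covered 31% of the way to its product bond order at the transition state of the isobutyl member, and N3-C8 has covered 25% of the way to its product bond order.

What does the pair of bonds show on average? The two forming bonds have made 28% of their change in bond order on average at the transition state of the 4-pyridyl member, and the two forming bonds have made 28% of their change in bond order on average at the transition state of the isobutyl member.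

Where on the path does the saddle point stand for the series as a whole? The transition state is early in all four members.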